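What sits on the reacting atoms in `COC(=O)[C@]1(OC(C)=O)C[C@@H:5]2[N:7]=[N:6][C@H:2]1[CH:8]=[N:3]2>>COC(=O)[C@]1(OC(C)=O)C[CH:5]=[N:3][CH:8]=[CH:2]1.[N:6]#[N:7]`? C2 and C5 are the bridgeheads. C2 is bonded to N6, to C8 and to the quaternary carbon that bears the ester group and the acetate group. C5 is bonded to N7, to N3 and to a methylene group.

The step drawn here, read from left to right, is a retro-Diels-Alder loss of dinitrogen from the bicyclic adduct of an azine and an alkene.

Which bonds go? C2-N6 and N7-C5 break, and N6 leaves with N7 as dinitrogen. What stays behind is a six-membered ring. In it, C5 and N3 share a double bond, and so do C8 and C2, while N3-C8 drops from a double bond to a single bond.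

How high should the climb be? The forecaster reasoned that the two carbon-nitrogen bonds would break in one concerted motion. It reasoned that conjugation between the new double bonds would pull the saddle point down. It thought that N3 would add to the barrier by drawing density from the developing diene.

And how much energy should the step release? The forecaster expected the step to run downhill. It reasoned that two carbon-nitrogen single bonds, a carbon-nitrogen π bond and a nitrogen-nitrogen double bond would be traded for a nitrogen-nitrogen triple bond and two new conjugated double bonds. It thought that opening the cage would add to that gain.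

What height does the calculation give? Unless something else is named, an energy here is an electronic energy at ωB97M-V/def2-TZVP on geometries from B3LYP-D3(BJ)/def2-SVP in the gas phase, and a barrier is counted from the reactant at its lowest located minimum. The saddle point stands at an 11.0 kcal/mol barrier in electronic energy above the reactant at its lowest located minimum at ωB97M-V/def2-TZVP//B3LYP-D3(BJ)/def2-SVP in the gas phase. The blind forecast of 33.0 kcal/mol for the barrier in electronic energy above the reactant at its lowest located minimum at ωB97M-V/def2-TZVP//B3LYP-D3(BJ)/def2-SVP in the gas phase was 22.0 kcal/mol too high.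

Do other levels give the same height? With the saddle point and the minima on both sides kept as optimised at B3LYP-D3(BJ)/def2-SVP, the barrier in electronic energy above the reactant at its lowest located minimum in the gas phase comes to 7.7 kcal/mol at B3LYP-D3(BJ)/def2-SVP, 6.3 kcal/mol at B3LYP-D3(BJ)/def2-TZVP, 10.0 kcal/mol at M06-2X/6-311+G(d,p), 11.4 kcal/mol at ωB97X-D/def2-TZVP and 11.0 kcal/mol at ωB97M-V/def2-TZVP.

One shift keeps the functional and changes the basis set: going from B3LYP-D3(BJ)/def2-SVP to B3LYP-D3(BJ)/def2-TZVP//B3LYP-D3(BJ)/def2-SVP, in electronic energy in the gas phase, lowers the barrier, counted from the reactant at its lowest located minimum, by 1.4 kcal/mol. Changing the functional as well, going from B3LYP-D3(BJ)/def2-SVP to M06-2X/6-311+G(d,p)//B3LYP-D3(BJ)/def2-SVP, in electronic energy in the gas phase, raises the barrier, counted from the reactant at its lowest located minimum, by 2.3 kcal/mol. In the remaining case, going from B3LYP-D3(BJ)/def2-SVP to ωB97X-D/def2-TZVP//B3LYP-D3(BJ)/def2-SVP, in electronic energy in the gas phase, raises the barrier, counted from the reactant at its lowest located minimum, by 3.7 kcal/mol.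

Where does the step lead? The path has a reaction energy in electronic energy between the minima at the two ends of the path at B3LYP-D3(BJ)/def2-SVP in the gas phase that comes to -34.9 kcal/mol. It also has a reaction energy in electronic energy between the minima at the two ends of the path at ωB97M-V/def2-TZVP//B3LYP-D3(BJ)/def2-SVP in the gas phase that comes to -36.9 kcal/mol. The products show a reaction energy in electronic energy between the separate, relaxed molecules of the two sides at ωB97M-V/def2-TZVP//B3LYP-D3(BJ)/def2-SVP in the gas phase that comes to -35.2 kcal/mol. On the energy of the whole step, the blind forecast of -45.0 kcal/mol for the reaction energy in electronic energy between the separate, relaxed molecules of the two sides at ωB97M-V/def2-TZVP//B3LYP-D3(BJ)/def2-SVP in the gas phase was 9.8 kcal/mol too low.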